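Student: Which bonds have to be made and broken in `C=[CH:9][CH:6]=[C:5]=N>>[H]/N=[CH:5]/[CH:6]=[C:9]=C`?

Tutor: The steps classed with this one are steps that start from one molecule, taken from a public data set and computed anew; they share one pattern of bonds with it: a carbon-hydrogen bond forms, a carbon-hydrogen bond breaks, a carbon-carbon single bond becomes a double bond and a carbon-carbon double bond becomes a single bond. Membership goes by the changing bonds and by which of them share an atom, not by what else the molecule bears; the largest member has 8 non-hydrogen atoms. Here the bond to be made is C5-H9 and the bond to be broken is C9-H9, and H9 is the atom that these two bonds share. The reactant is an open chain of four carbons with a nitrogen at its end. A methylene end is double-bonded to C9. C9 carries H9 and is joined by a single bond to C6. C6 carries one hydrogen and a double bond to C5. C5 carries no hydrogen and has a second double bond, to the nitrogen, which bears one hydrogen. The two carbons that exchange H9, C9 and C5, are not neighbours: C6 stands between them. At the saddle point the reacting atoms C5, C6, C9 and H9 form a ring of four atoms. C6-C9 rises to a double bond, and C6-C5 drops to a single bond. In the product C5 bears the former H9, a single bond to C6 and its double bond to the nitrogen, while C9 bears no hydrogen and stands between two double bonds, one to C6 and one to the methylene end.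

The two barriers are taken from the minimum at the reactant end of the path; one level serves throughout, B3LYP-D3(BJ)/def2-SVP in the gas phase, for geometries and harmonic frequencies too; in this class one molecule passes through the saddle point. No vibration is ever at rest; what all of them keep at absolute zero is the zero-point energy, and its change enters the barrier. This step's barrier goes from 69.5 kcal/mol in electronic energy to 65.7 kcal/mol with zero-point energy: by -3.8 kcal/mol. Among 194 steps of this class the correction runs from -4.6 kcal/mol to -3.4 kcal/mol in four cases of five, with -4.1 kcal/mol as its median; the step told here lies inside that range. For a further step of the class: its electronic barrier less 4.1 kcal/mol, margin 0.7 kcal/mol: enough in at least four of five counted steps. 69.5 kcal/mol less 4.1 kcal/mol leaves 65.4 kcal/mol; computed: 65.7 kcal/mol; the gap, 0.3 kcal/mol, lies inside the margin.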